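Let us begin with what the forecaster could see: the structures, the bonds that change, the level and the medium. Every number of the calculation stayed hidden from it. We put the step on the board as `c1(N)nc(N)nc2ccc(nc12)N([c:4]1ccc[cH:8][cH:3]1)C(C)C.[CH3:1]>>c1(nc2c(N)nc(nc2cc1)N)N(C(C)C)[C:4]1[C@@H:3]([CH3:1])[CH:8]C=CC=1`. In kind, the step is an addition of a small carbon radical to a ring carbon of a six-membered aromatic ring.

Let us read the labels. C1 is the methyl carbon. C3 is a carbon of the phenyl ring, and C4 is its ring neighbour that carries the amine nitrogen. C8 is the other ring neighbour of C3. As drawn, C3-C1 forms and nothing breaks. C3-C8 and C4-C3 each drop to a single bond in the drawn product, where C8 is the radical carbon.

How high should this climb be, and how long should the forming bond be at the transition state? The forecaster reasoned from the electronic barrier of methyl addition to a plain benzene ring. The forecaster thought the methyl radical nearly neutral in polarity. The forecaster reasoned that the nitrogen lone pair was shared with the fused ring system and that the phenyl ring was probably twisted out of conjugation. It judged that the electronic help at C3 would be small. The spin in the product was expected to gain little from the nitrogen. The forecaster judged that the isopropyl group and the fused ring would add only a slight penalty for the small methyl radical. The forecaster assumed that bringing two separated species together at one atmosphere would add a free-energy cost from lost translational and rotational entropy. It concluded that this cost would come on top of the electronic barrier. The forecaster pictured an early transition state, and it expected a long C3-C1 bond there.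

Now the calculation. For the energies, the zero is the isolated molecules, in gas-phase free energy (1 atm, 298 K, low modes after Grimme). OrbMol v2 (a neural network potential) gave both geometries and energies.

The calculation arrives at a barrier that comes to 21.5 kcal/mol. The blind guess of 19.0 kcal/mol for the barrier was 2.5 kcal/mol too low. For the step as a whole we write down a reaction energy that comes to -2.2 kcal/mol between the separate, relaxed molecules of both sides. A single initial conformer lies behind the barrier.

Now the bonds, one picture at a time. In the reactant ring we see a C3-C8 distance of 1.39 Å at the reactant end of the path and a C4-C3 distance of 1.39 Å at the start of the path. On the product side we find C3-C1 of length 1.54 Å in the path's last minimum, a C3-C8 distance of 1.50 Å at the end of the path and a C4-C3 distance of 1.51 Å at the path's product end. At the transition state the two ring bonds show C3-C8 at 1.41 Å at the transition state and a C4-C3 distance of 1.42 Å at the saddle. The forming bond there shows C3-C1 measuring 2.19 Å at the saddle point. The forecast of 2.30 Å for C3-C1 lay 0.11 Å too long. The potential approximates ωB97M-V with def2-TZVPD. A correction fitted to DFT on similar steps raised the energy of the separated reactants by four tenths of a kcal/mol.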